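The step in question is drawn as `C/[N:7]=[C:9](C)/[C:4](C)=[C:5](/C)N>>C[N:7]1[C:5](C)(N)[C:4](C)=[C:9]1C`. Each of the four reacting atoms carries a methyl group: N7, C9, C4 and C5 hold one apiece, and C5 also holds the amino group. None of the four bears a hydrogen. The open chain runs from N7, double-bonded to C9, through the single bond C9-C4 to C4, double-bonded to C5.

The two ends of that chain are N7 and C5. The bond C5-N7 forms, so a ring of four atoms closes in the product, with C4-C5 dropping to a single bond, C9-N7 dropping to a single bond, and C9-C4 rising to a double bond. At the saddle point, N7, C5, C4 and C9 form a ring of four atoms.

The saddle point and the minima on both sides were optimised at B3LYP-D3(BJ)/def2-SVP in gas phase. The energies at B3LYP/def2-SVP and at ωB97M-V/def2-TZVP are single points on those geometries.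

A barrier quoted for this closure is always a barrier at some level. How high is it at the level of the geometry, and how far apart do the numbers lie from one level to the next? Barriers are counted from the minimum at the reactant end of the path; unless something else is named they are given in electronic energy, in the gas phase, at B3LYP-D3(BJ)/def2-SVP.

For the closure of the chain, the calculation finds a barrier in electronic energy above the minimum at the reactant end of the path at B3LYP-D3(BJ)/def2-SVP in the gas phase that comes to 43.5 kcal/mol. Next in the series stands a barrier in electronic energy above the minimum at the reactant end of the path at B3LYP/def2-SVP//B3LYP-D3(BJ)/def2-SVP in the gas phase that comes to 43.7 kcal/mol. The third entry is a barrier in electronic energy above the minimum at the reactant end of the path at ωB97M-V/def2-TZVP//B3LYP-D3(BJ)/def2-SVP in the gas phase that comes to 43.0 kcal/mol.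

The other end of the path raises the same question. Between the open chain and the closed ring, the calculation places a reaction energy of 20.8 kcal/mol in electronic energy between the minima at the two ends of the path at B3LYP-D3(BJ)/def2-SVP in the gas phase. The second entry here is a reaction energy of 20.6 kcal/mol in electronic energy between the minima at the two ends of the path at B3LYP/def2-SVP//B3LYP-D3(BJ)/def2-SVP in the gas phase. The third is a reaction energy of 15.5 kcal/mol in electronic energy between the minima at the two ends of the path at ωB97M-V/def2-TZVP//B3LYP-D3(BJ)/def2-SVP in the gas phase.

What remains is the size of each shift for this one saddle point, taken in the sequence used above. Set against B3LYP-D3(BJ)/def2-SVP, B3LYP/def2-SVP//B3LYP-D3(BJ)/def2-SVP moves the barrier, counted from the minimum at the reactant end of the path, by 0.2 kcal/mol, which counts as about the same, both in electronic energy in the gas phase. Then comes the remaining single point: set against B3LYP-D3(BJ)/def2-SVP, ωB97M-V/def2-TZVP//B3LYP-D3(BJ)/def2-SVP moves the barrier, counted from the minimum at the reactant end of the path, by 0.6 kcal/mol, which counts as about the same, both in electronic energy in the gas phase.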